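Start with what sits where on the drawing. The reactant `CCO/[C:2]([C:5](C(F)(F)F)=[O:7])=[C:3](\C)[O:4][C:6](C)=O` has an ethoxy group on C2, a methyl group and the oxygen O4 on C3, and a trifluoromethyl group and the carbonyl oxygen O7 on C5. O4 carries an acetyl group, whose carbonyl carbon is C6. The product is `CCO/[C:2](=[C:5](\C(F)(F)F)[O:7][C:6](C)=O)[C:3](C)=[O:4]`. The ethoxy, methyl and trifluoromethyl groups stay on C2, C3 and C5, and C6 keeps its methyl group and its carbonyl oxygen. O7-C6 forms and O4-C6 breaks. On the backbone, C2-C3 drops to a single bond, C5-C2 rises to a double bond, C3-O4 rises to a double bond and O7-C5 drops to a single bond.

The step drawn here, read from left to right, is a 1,5-shift of an acyl group between the two oxygens of an enol ester of a 1,3-dicarbonyl compound.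

The forecaster pictured the acetyl group hopping from O4 to O7 through a single transition state, with C6 bound to both oxygens at once. The forecaster reasoned that the trifluoromethyl group on C5 would make O7 a weaker nucleophile toward C6 and would raise the barrier somewhat. It thought the ethoxy group on C2 would help by pushing electron density into the conjugated system. The forecaster judged that this deactivated oxygen would still weigh on the barrier. With a weak nucleophile at O7, C6 should have to come close to O7 before O4-C6 lets go. The forecaster concluded that O7-C6 would change before O4-C6 by a slight margin. The transition state should lie near the middle of the path, with both bonds partly present. The forecaster judged that nothing pointed to a hidden intermediate or a pause, and it reasoned that the path should run as one continuous stage.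

Now the path itself. Unless something else is named, an energy here is an electronic energy at B3LYP-D3(BJ)/def2-SVP in the gas phase, and a barrier is counted from the minimum at the reactant end of the path. Charges are IAO charges and bond orders are Wiberg bond orders in the IAO basis. The two bonds to watch are those from C6 to its two oxygens, O7-C6 and O4-C6: 25% into the stretch of the path in which the bonds change, the electronic energy at B3LYP-D3(BJ)/def2-SVP in the gas phase stands at 7.3 kcal/mol above the minimum at the reactant end of the path; O7-C6 is 2.14 Å long (bond order 0.11), O4-C6 is 1.45 Å long (0.85).

Where does the transition state lie? The transition state comes at 51% of the stretch of the path in which the bonds change. The same two bonds at that point: 51% into the stretch of the path in which the bonds change, the electronic energy at B3LYP-D3(BJ)/def2-SVP in the gas phase stands at 15.3 kcal/mol above the minimum at the reactant end of the path; O7-C6 is 1.76 Å long (bond order 0.45), O4-C6 is 1.77 Å long (0.45). As for its place on the path, the blind forecast that the transition state would be central holds: the two forming and breaking bonds have made 50% of their change in bond order at the transition state, on average: by that measure (under 40% early, over 60% late) it is central; where it lies on the way, in per cent of the stretch, is another measure.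

Do O7-C6 and O4-C6 change together or one after the other? The blind forecast that O7-C6 would change before O4-C6 along the path stays open: the calculation does not settle it. O7-C6 is half changed at 53% of the stretch of the path in which the bonds change; O4-C6 is half changed at 48% of that stretch.

How many stages does the path have? The blind forecast that the path would run in one stage holds: the path runs in one stage.

Then C6 and its two oxygens once more: 100% into the stretch of the path in which the bonds change, the electronic energy at B3LYP-D3(BJ)/def2-SVP in the gas phase stands at 3.7 kcal/mol above the minimum at the reactant end of the path; O7-C6 is 1.42 Å long (bond order 0.90), O4-C6 is 2.40 Å long (0.05). The point at 100% of that stretch is not the path's end: its energy stands 3.0 kcal/mol above the minimum at the product end of the path. The step has a reaction energy in electronic energy between the minima at the two ends of the path at B3LYP-D3(BJ)/def2-SVP in the gas phase that comes to 0.7 kcal/mol.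

How high is the barrier? The calculation arrives at a barrier of 17.2 kcal/mol in electronic energy above the minimum at the reactant end of the path at ωB97M-V/def2-TZVP//B3LYP-D3(BJ)/def2-SVP in the gas phase. The path itself has a barrier of 15.3 kcal/mol in electronic energy above the minimum at the reactant end of the path at B3LYP-D3(BJ)/def2-SVP in the gas phase. The blind forecast of 25.0 kcal/mol for the barrier in electronic energy above the minimum at the reactant end of the path at B3LYP-D3(BJ)/def2-SVP in the gas phase came out 9.7 kcal/mol too high.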